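`c1(C(Oc2c(C)c(c(c(C)c2)C(OC)=O)O)=O)c([c:1]c(c(c1O)/C=N/NC(COc1ccc2ccccc2c1)=O)OC[CH:8]=[CH2:5])C`

The bonds to settle are C8-C1 and C5-C8, and both are read off the reaction as drawn: `c1(C(Oc2c(C)c(c(c(C)c2)C(OC)=O)O)=O)c([c:1]c(c(c1O)/C=N/NC(COc1ccc2ccccc2c1)=O)OC[CH:8]=[CH2:5])C>>COC(c1c(C)cc(OC(c2c(O)c(c3OC[C@H:8]([c:1]3c2C)[CH2:5])/C=N/NC(=O)COc2ccc3c(c2)cccc3)=O)c(C)c1O)=O`

Read left to right, the step is a five-membered ring closure by an aryl radical on an allyl group.

What happens to each of the two bonds? C8-C1 forms, between two carbons that share no bond in the reactant. C5-C8 drops to a single bond. No bond breaks.

Which groups sit on the reacting atoms? C1 is the ring carbon drawn with an unpaired electron and with no hydrogen. One of its ring neighbours carries the oxygen of the allyl ether, and the other carries a methyl group. C8 is the inner carbon of the allyl group; it bears one hydrogen and the methylene group attached to that oxygen. C5 is the terminal methylene carbon. In the product, C1 and C8 are members of a new ring that also holds the oxygen, and C5 is a methylene group outside that ring, drawn with the unpaired electron.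

How far apart are C8 and C1 at the saddle, and what has become of the double bond? The computed structure has C8-C1 of length 2.33 Å in the transition structure, beside C5-C8 at 1.34 Å at the saddle.

What do the structures on either side show? They carry C5-C8 at 1.32 Å at the reactant end of the path and C5-C8 at 1.49 Å at the path's product end. The new ring contains C8-C1 at 1.52 Å at the product end.

What is the barrier? For the energies, values are gas-phase electronic energy, measured from the minimum on the reactant side. Both energies and geometries come from the neural network potential OrbMol v2. This ring closure has a 3.7 kcal/mol barrier. The path was followed from a single initial conformer.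

Where does the step come out? The computation gives a reaction energy of -34.3 kcal/mol between the minima at either end. The potential mimics ωB97M-V with def2-TZVPD.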